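`CC[C:4]#[N+:5][CH2-:7].CC[C:2]#[C:6]C`

Which atoms react in this step, and what does each of them carry?

Start from the drawing, where an ethyl group sits on C4, a second ethyl group on C2, a methyl group on C6, and two hydrogens on C7: `CC[C:4]#[N+:5][CH2-:7].CC[C:2]#[C:6]C>>CC[C:4]1=[N:5][CH2:7][C:6](C)=[C:2]1CC`. The step drawn here, read from left to right, is a 1,3-dipolar cycloaddition of a nitrile ylide to an alkyne. The nitrile ylide `[CH2-:7][N+:5]#[C:4]CC` has C4 triple-bonded to N5, which bears the formal positive charge, and N5 is singly bonded to C7, which bears the formal negative charge. The alkyne `C[C:6]#[C:2]CC` holds its triple bond between C2 and C6, and neither of these carbons has a hydrogen. Two bonds form: C4-C2 joins one end of the ylide to one alkyne carbon, and C7-C6 joins the other end to the other alkyne carbon. C2-C6 is a double bond in `CCC1=NCC(C)=C1CC`, and the carbon-nitrogen triple bond has become a double bond there. Both formal charges are gone from the product, a five-membered ring of four carbons and one nitrogen.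

All barriers rest on electronic energies from B3LYP-D3(BJ)/def2-SVP; the geometries are those optimised in the gas phase, and a solvent model enters by single-point energies on them; a barrier is counted from the separated molecules. In the gas phase this step's barrier is 8.7 kcal/mol; in a conductor-like polarizable continuum model of acetonitrile it is 10.5 kcal/mol, a shift of +1.8 kcal/mol with the change of medium. Taking the 305 counted steps of the class together, the median of the shifts is +1.8 kcal/mol, and +1.1 kcal/mol to +2.6 kcal/mol is the span of eight in ten; this step, itself counted, lies within that span. With a further step of the class in view, the estimate of the barrier in the conductor-like model of acetonitrile is the value in the gas phase plus 1.8 kcal/mol; the margin that goes with the estimate is 0.8 kcal/mol, the span's greatest distance from the median; the margin is on the shift alone, not on how true the continuum model is. For the step at hand, 8.7 kcal/mol plus 1.8 kcal/mol gives 10.5 kcal/mol, the very value computed in the conductor-like model of acetonitrile, to the tenth; with nothing added the gap would be 1.8 kcal/mol.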